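The forecaster's first thought on seeing `COC(=O)[C@H]1[C@H](S(C)(=O)=O)[C@H:8]2[CH:3]=[N:1][C@@H:7]1[N:9]=[N:5]2>>COC(=O)[C@H]1[C@H](S(C)(=O)=O)[CH:8]=[CH:3][N:1]=[CH:7]1.[N:5]#[N:9]` was that the pull toward the very stable dinitrogen triple bond should be strong. As drawn, from left to right, this step is a retro-Diels-Alder loss of dinitrogen from the bicyclic adduct of an azine and an alkene.

The drawing fixes the atoms involved. C8 and C7 are the bridgeheads of the reactant. The azo unit of N5 and N9 spans them on one side, the imine of C3 and N1 on another, and two saturated carbons on the third. C8 is bonded to the imine carbon C3, and C7 to the imine nitrogen N1. The saturated carbon beside C8 carries the methylsulfonyl group, and the one beside C7 carries the ester group. Both groups stay on their carbons in the product ring. On going to the products, C8-N5 and N9-C7 break, and N5-N9 rises to a triple bond as dinitrogen departs. In the remaining ring, C8-C3 rises to a double bond, C7-N1 rises to a double bond, and N1-C3 drops to a single bond.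

The forecaster judged the two breaking bonds to be inequivalent. It reasoned that electron density developing at the two ends would be distributed differently. The sulfonyl group was thought to pull a little harder than the ester. The forecaster expected C8-N5 to be a bit longer than N9-C7 at the transition state. Both bonds were expected to stretch by roughly the same amount. The forecaster argued that dinitrogen and the new conjugation in the ring would favour a transition state reached early along the bond-breaking coordinate. That point should lie well before the fragments would truly part. For the barrier the forecaster reasoned from the same two gains. The forming triple bond and the conjugation should both stabilise the transition state. The weakness of the carbon-nitrogen single bonds next to the azo group would further reduce the cost. From these considerations the forecaster inferred a figure for the barrier.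

The first question for the calculation is geometric: how long are the two breaking bonds on the way up? The reactant minimum has C8-N5 at 1.52 Å at the reactant end of the path and N9-C7 at 1.51 Å. The saddle point on the way to the products has C8-N5 at 1.86 Å at the transition state, and the forecast of 2.15 Å for C8-N5 is 0.29 Å longer than the calculated value. For the partner bond the optimised structure shows N9-C7 at 1.78 Å. The forecast of 2.08 Å for N9-C7 is 0.30 Å longer than the calculated value. N9-C7 at the transition state, 1.78 Å, is shorter than C8-N5, 1.86 Å. The path runs in one stage.

Lengths alone leave open how much bonding remains in each link, and a second measure is needed. By bond order is meant the Wiberg bond order in the IAO basis, by charge the IAO charge, at B3LYP-D3(BJ)/def2-SVP. With that convention in place, how far have the two breaking bonds come? The bond order of C8-N5 at the transition state, 0.56, and that of N9-C7, 0.60, are about the same. Expressed as progress, C8-N5 stands at 40% of its change in bond order at the transition state, while N9-C7 stands at 35% of its change in bond order. On average the two breaking bonds stand at 37% of their change in bond order. C8-N5 and N9-C7 are about equally far along at the transition state, and the calculation assigns a synchronicity of 0.93 at the transition state. The blind forecast that the transition state would be early holds: the transition state is early.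

The remaining bonds of the array can be read from the same structure. Within the ring the calculation records C8-C3 with a bond order of 1.24 at the transition state, C7-N1 with a bond order of 1.26 and N1-C3 with a bond order of 1.59. In the same structure the azo unit appears as N5-N9 with a bond order of 2.34.

The question of energy has been deferred until now, and it has two parts: what the step yields overall and how high the saddle point stands. Unless something else is named, an energy here is an electronic energy at ωB97M-V/def2-TZVP on geometries from B3LYP-D3(BJ)/def2-SVP in the gas phase, and a barrier is counted from the minimum at the reactant end of the path. The step comes with a reaction energy of -37.4 kcal/mol in electronic energy between the minima at the two ends of the path at ωB97M-V/def2-TZVP//B3LYP-D3(BJ)/def2-SVP in the gas phase. Going from the gas phase to a conductor-like polarizable continuum model of acetonitrile at B3LYP-D3(BJ)/def2-SVP, in electronic energy, moves the barrier, counted from the reactant at its lowest located minimum, by 1.0 kcal/mol, which counts as about the same. Going from the gas phase to the SMD (solvation model based on density) continuum model of acetonitrile at B3LYP-D3(BJ)/def2-SVP, in electronic energy, raises the barrier, counted from the reactant at its lowest located minimum, by 2.0 kcal/mol. For the height itself, keeping the structures of the saddle point and of the minima on both sides as B3LYP-D3(BJ)/def2-SVP gave them, the barrier in electronic energy above the minimum at the reactant end of the path in the gas phase is 6.9 kcal/mol at B3LYP-D3(BJ)/def2-SVP, 10.5 kcal/mol at PBE0-D3(BJ)/def2-SVP, 11.8 kcal/mol at ωB97X-D/def2-SVP, 11.0 kcal/mol at ωB97X-D/def2-TZVP and 10.7 kcal/mol at ωB97M-V/def2-TZVP. The blind forecast of 28.0 kcal/mol for the barrier in electronic energy above the minimum at the reactant end of the path at ωB97M-V/def2-TZVP//B3LYP-D3(BJ)/def2-SVP in the gas phase lies 17.3 kcal/mol over the calculated value.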